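Which groups sit on or next to the reacting atoms? The structures as drawn carry the answer: `O=C1CC[N+:1](=[CH2:7])[N-:9]1.C[C:3]#[C:6]c1ccccc1Cl>>C[C:3]1=[C:6](c2ccccc2Cl)[N:9]2C(=O)CC[N:1]2[CH2:7]1`.

As drawn, from left to right, this step is a 1,3-dipolar cycloaddition of an azomethine imine to an alkyne.

What is the azomethine imine? It is a five-membered ring in which N1 and N9 are bonded to each other. N9 bears the formal minus charge and is bonded to the carbonyl carbon of the ring. Two ring methylene groups link that carbonyl carbon to N1. N1 bears the formal plus charge and an exocyclic double bond to the methylene end C7.

What is the alkyne? Both of its triple-bonded carbons are substituted, and neither bears hydrogen. C3 bears a methyl group. C6 bears a phenyl ring with a chlorine atom in the ortho position.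

Which bonds change? Two bonds form: C7-C3 and N9-C6. C7-N1 drops to a single bond. C3-C6, a triple bond in the alkyne, is a double bond in the product.

What is new in the product `C[C:3]1=[C:6](c2ccccc2Cl)[N:9]2C(=O)CC[N:1]2[CH2:7]1`? A second five-membered ring, made up of N1, C7, C3, C6 and N9, shares the bond between the two nitrogens with the old ring. The formal charges are gone from N1 and N9. C7 is now a ring methylene group between N1 and C3.

B3LYP-D3(BJ)/def2-SVP, gas phase, for energies, geometries and harmonic frequencies alike; in this class two molecules meet at the saddle point, and both barriers count from the separated molecules. Vibrations keep half a quantum each even at absolute zero: the zero-point energy; its change on the way to the saddle point goes into the barrier. For this step the calculation gives 2.1 kcal/mol in electronic energy and 3.3 kcal/mol with zero-point energy: its correction is +1.2 kcal/mol. +1.0 kcal/mol is the median correction over 392 of the class's steps, and +0.7 kcal/mol to +1.4 kcal/mol holds four in five of them; the step told here lies inside that range. A margin of 0.4 kcal/mol around the electronic barrier plus 1.0 kcal/mol took in at least four in five of these steps: keep it for a further step. Here: 3.1 kcal/mol by the sum, 3.3 kcal/mol by the calculation: 0.2 kcal/mol apart, inside the margin.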